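Take the bonds that have to be made and broken, and read them by their labels off the drawing: `O=[C:4]=[CH:6]/[CH:5]=[C:7](/c1ccco1)[CH:8]=[CH2:2]>>O=[C:4]1[CH2:2][CH:8]=[C:7](c2ccco2)[CH:5]=[CH:6]1`. As drawn, from left to right, this step is a six-electron ring closure of a dienylketene to a cyclohexa-2,4-dienone. Which bond is new? C4-C2 forms, and the drawing shows no bond that breaks outright. What is the reactant, atom by atom? C4 is the central carbon of a ketene, with a double bond to oxygen on one side and a double bond to C6 on the other. From C6 an open chain runs through C5, C7 and C8 to C2, with double bonds at C5-C7 and C8-C2. What sits at the two atoms that meet? C4 carries oxygen and no hydrogen; C2 is a methylene end with two hydrogens. C7 bears a furan ring, joined through the ring carbon next to the ring oxygen. And the drawn bonds along the chain? C4-C6 drops to a single bond, C6-C5 rises to a double bond, C5-C7 drops to a single bond, C7-C8 rises to a double bond, and C8-C2 drops to a single bond. The product is a six-membered ring of C4, C2, C8, C7, C5 and C6, with C4 a ring ketone carbon and C2 a ring methylene between C4 and C8. A solvent model enters by single points alone, on the geometries optimised in the gas phase; the barriers told here are electronic energies, all at B3LYP-D3(BJ)/def2-SVP; the zero of every barrier is the minimum at the reactant end of the path. For this step a barrier of 7.0 kcal/mol in the gas phase stands beside one of 6.8 kcal/mol in a conductor-like polarizable continuum model of acetonitrile: a change of -0.2 kcal/mol. Across the 67 steps counted in this class, the shifts centre on a median of -0.4 kcal/mol, with eight of ten inside -0.5 kcal/mol to -0.1 kcal/mol; this step is one of the counted; it lies within that span. Where a further step of this class comes in, take 0.4 kcal/mol off the value in the gas phase, and the result estimates that step's barrier in the conductor-like model of acetonitrile, in most cases within 0.3 kcal/mol, the span's greatest distance from the median; the margin is on the shift alone, not on how true the continuum model is; the margin of this class is larger than half of its median shift (0.3 kcal/mol against 0.4 kcal/mol): in eight of ten counted steps the barrier shifts the same way, by -0.5 kcal/mol at one end and -0.1 kcal/mol at the other. With this step's own numbers the rule reads 7.0 kcal/mol less 0.4 kcal/mol, or 6.6 kcal/mol; the calculation in the conductor-like model of acetonitrile gives 6.8 kcal/mol; the two lie 0.2 kcal/mol apart, inside the margin; the barrier in the gas phase, left as it is, lies just as far from the value computed in the conductor-like model of acetonitrile, 0.2 kcal/mol.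

How often such an estimate holds was counted on some computed cases of the class; for further cases it may hold less often.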